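The drawing on the page: `c1([C@@H](OC(C)(C)C)C(O)=O)c(c2cc(sc2[n:9]c1)C)-c1ccc(C)cc1.[CH3:7][Br:1]>>[C@@H](c1c[n+:9]([CH3:7])c2sc(cc2c1-c1ccc(cc1)C)C)(C(O)=O)OC(C)(C)C.[Br-:1]`.

The forecaster's first thought was that the lone pair on N9 would attack the methyl carbon C7 from the back as bromide left, all in one move. It reasoned that two neutral molecules would become an ion pair and that the new charges would find little support. The forecaster concluded that the transition state should be polar and late. It expected the carbon-bromine bond to be strongly stretched there and the new nitrogen-carbon bond to be fairly short. The forecaster judged N9 to be a moderate nucleophile with few close neighbours. It expected the large ring framework to help carry the positive charge better than a plain pyridine would. The forecaster thought the acid hydrogen might give the leaving bromide a small help at most. It reasoned that bringing two molecules together should add a further free energy cost on top of the electronic barrier.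

The drawing itself shows a pyridine ring fused to a thiophene ring, with N9 as the ring nitrogen. The substrate also carries a para-tolyl group and a side chain that holds a tert-butyl ether and a carboxylic acid. In the product N9 bears the methyl group and a formal positive charge, and bromide stands alone as the anion. N9-C7 forms, C7-Br1 breaks, and no other bond changes.

What happens here is a halide displacement at carbon by a pyridine-type ring nitrogen.

The origin of both geometries and energies is a neural network potential, OrbMol v2. Gas-phase free energy (low modes after Grimme, 298 K, 1 atm) is meant, counted from the separate molecules, except where stated.

How high is the step? The calculation assigns it a barrier that comes to 39.4 kcal/mol. The blind forecast of 31.0 kcal/mol for the barrier was 8.4 kcal/mol too low. The path was traced from a single initial conformer.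

How far have the bonds come at the transition state? GFN2-xTB gave both the charges and the Wiberg bond orders. The two changing bonds carry a bond order of 0.40 for N9-C7 at the saddle and a bond order of 0.54 for C7-Br1.

Then the lengths of the two bonds. The breaking bond shows C7-Br1 of length 1.94 Å at the reactant end of the path and C7-Br1 at 2.49 Å at the saddle. The guess of 2.48 Å for C7-Br1 proved 0.01 Å too short. For the forming bond, the optimised structures have N9-C7 measuring 1.46 Å at the end of the path and N9-C7 at 1.90 Å in the transition structure. The guess of 2.04 Å for N9-C7 proved 0.14 Å too long. The potential approximates ωB97M-V/def2-TZVPD.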